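`C[c:7]1[cH:6][cH:2]c(=O)o[cH:3]1.c1csc([C:4]#[CH:1])c1>>C[C:7]1=[CH:6][C@@H:2]2C(=O)O[C@H:3]1[CH:1]=[C:4]2c1cccs1`

`C[c:7]1[cH:6][cH:2]c(=O)o[cH:3]1.FC(F)(F)[C:4]#[CH:1]>>C[C:7]1=[CH:6][C@@H:2]2C(=O)O[C@H:3]1[CH:1]=[C:4]2C(F)(F)F`

Each of the two reactions drawn here, read from left to right, is a Diels-Alder reaction of a 2-pyrone with an alkyne.

One group is all that separates the two drawings: the 2-thienyl member carries a thiophene ring on C4 of the alkyne, joined through the ring carbon next to sulfur, and the trifluoromethyl member carries a carbon with three fluorines in that same place. The other partner is the same in both: the pyrone, a lactone ring with a methyl group on C7. Going round this ring from C7, the atoms are C6, C2, the carbonyl carbon, the ring oxygen and C3, which closes back onto C7. The alkyne has two carbons: C4, with the changed group, and C1, with a hydrogen. In both reactions two new bonds form, C2-C4 and C3-C1, and no bond breaks. C2-C6 drops to a single bond, C7-C3 drops to a single bond, C6-C7 rises to a double bond, and the triple bond C4-C1 becomes a double bond. The changed group sits directly on a reacting atom: C4 gains the new bond to C2. The products are bridged lactones. C2 and C3 are the bridgeheads, and three two-atom bridges link them: the carbonyl carbon with the ring oxygen, C6 with C7, and C4 with C1. Each product keeps the methyl group on C7 and carries its own group on C4, now a carbon of a double bond.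

No structure is optimised anew for either level: the geometries are those of B3LYP-D3(BJ)/def2-SVP; two barriers that lie 1.0 kcal/mol or less apart count as too close to call; the barriers are told in electronic energy, in the gas phase; the two barriers have one kind of zero: the separated molecules.

At M06-2X/def2-TZVP the calculation gives 24.3 kcal/mol for the 2-thienyl member and 20.1 kcal/mol for the trifluoromethyl member: the two lie 4.2 kcal/mol apart, and the trifluoromethyl member has the lower barrier.

At ωB97M-V/def2-TZVP the barrier is 24.9 kcal/mol for the 2-thienyl member and 19.7 kcal/mol for the trifluoromethyl member; the gap is 5.2 kcal/mol, and the lower barrier is the trifluoromethyl member's.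

Set against M06-2X/def2-TZVP, ωB97M-V/def2-TZVP moves the 2-thienyl member's barrier by +0.6 kcal/mol and the trifluoromethyl member's by -0.4 kcal/mol: the gap (the trifluoromethyl member's barrier less the 2-thienyl member's) goes from -4.2 kcal/mol to -5.2 kcal/mol and so moves by 1.0 kcal/mol.

Over 533 counted pairs, made of 315 reactions of this class, by size, the median move is 0.5 kcal/mol for a barrier and 0.3 kcal/mol for a gap, and eight gaps of ten move by 0.6 kcal/mol or less; 319 of the pairs have a gap that is called at M06-2X/def2-TZVP: at ωB97M-V/def2-TZVP the order is kept in 273 of these, turned round in none and too close to call in 46; the count holds this pair too.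

As for a further pair of this class, the gap at ωB97M-V/def2-TZVP is usually found within 0.6 kcal/mol of the gap at M06-2X/def2-TZVP; against a gap's 0.3 kcal/mol, a barrier's own median move is 0.5 kcal/mol: more, but not twice as much; what is counted is how the change of level carries through a pair, not the error of either level.

Worked on this pair: a move of 1.0 kcal/mol, beyond the 0.6 kcal/mol that eight of ten keep; the trifluoromethyl member has the lower barrier at M06-2X/def2-TZVP and at ωB97M-V/def2-TZVP alike: the order holds.

How often such an estimate holds was counted on some computed cases of the class; for further cases it may hold less often.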